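`[CH:6]#[N+:7][NH-:4].FC(F)(F)[C:9]#[N:8]>>FC(F)(F)[c:9]1[nH:4][n:7][cH:6][n:8]1`

`[CH:6]#[N+:7][NH-:4].Clc1cccc([C:9]#[N:8])c1>>Clc1cccc(-[c:9]2[nH:4][n:7][cH:6][n:8]2)c1`

The pair shown is made of two reactions of a single class: from left to right as drawn, a 1,3-dipolar cycloaddition of a nitrile imine to a cyano group each time.

The nitrile imine is common to both left-hand sides: C6 carries one hydrogen and a triple bond to N7, N7 bears the positive formal charge, and N4, joined to N7, bears one hydrogen and the negative formal charge. Beside it stands a cyano group, C9 triply bonded to N8. In the trifluoromethyl member C9 carries a trifluoromethyl group; in the 3-chlorophenyl member it carries a 3-chlorophenyl group, whose chlorine-bearing ring carbon lies two ring bonds from the carbon attached to C9. The right-hand side of each reaction is one molecule, a five-membered ring of C9, N4, N7, C6 and N8. It has two bonds that the left-hand side lacks: C6-N8 and N4-C9. No pair of bonded atoms is parted, and C6-N7 and N8-C9, drawn triple on the left-hand side, are drawn double in the ring. The two formal charges are gone. The changed group stands on C9 on both sides of each reaction, directly on an atom whose bonds change.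

Both reaction energies are defined alike: the difference between the separate, relaxed molecules of the two sides, with the left-hand side subtracted; what is compared throughout is the reaction energy at B3LYP-D3(BJ)/def2-SVP in the gas phase; neither kind of energy has structures of its own: structures and harmonic frequencies are those of B3LYP-D3(BJ)/def2-SVP; two reaction energies within 1.0 kcal/mol of each other are too close to call; otherwise the more negative one is named as the lower; the conditions behind a free energy are an ideal gas at 1 atm for each molecule, and 298.15 K; two molecules end as one in both reactions: translation and rotation are given up for vibration, a loss of entropy that the free energy counts and the electronic energy does not.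

Taken in electronic energy, the reaction energy is -90.4 kcal/mol in the trifluoromethyl member's case and -83.9 kcal/mol in the 3-chlorophenyl member's: a difference of 6.5 kcal/mol, and the trifluoromethyl member lies lower.

The trifluoromethyl member's reaction energy in free energy amounts to -72.4 kcal/mol, the 3-chlorophenyl member's to -65.2 kcal/mol, so that the trifluoromethyl member lies 7.2 kcal/mol lower.

The difference, the 3-chlorophenyl member's reaction energy less the trifluoromethyl member's, is itself a reaction energy: that of a formal exchange, the 3-chlorophenyl member's reaction run forwards and the trifluoromethyl member's run backwards.

The trifluoromethyl member's reaction energy shifts by +18.0 kcal/mol between electronic energy and free energy; the 3-chlorophenyl member's shifts by +18.7 kcal/mol: the difference goes from +6.5 kcal/mol to +7.2 kcal/mol, a change of 0.7 kcal/mol.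

Within the class (30 counted pairs from 34 reactions), a pair's difference changes by a median of 0.4 kcal/mol, against 19.2 kcal/mol for a reaction energy alone, both as sizes; in eight pairs out of ten the change is 1.1 kcal/mol or less; a lower member can be named in electronic energy in 20 pairs: in free energy the same member is lower in 19, the other in none, and the call is too close in 1; that count includes this pair.

Looking ahead to the next pair of this class, the difference in electronic energy serves as the estimate in free energy, to within 1.1 kcal/mol eight times out of ten; the ranking is kept in 19 of 20 ranked pairs; one reaction energy alone shifts by 19.2 kcal/mol in the median, at least double the 0.4 kcal/mol of a difference; the 1.1 kcal/mol reflects how the differences scatter, not how accurate the harmonic treatment is.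

This pair's own difference changes by 0.7 kcal/mol between the two settings, within the rule's 1.1 kcal/mol; and the trifluoromethyl member keeps the lower reaction energy from electronic energy to free energy.

How often such an estimate holds was counted on some computed cases of the class; for further cases it may hold less often.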